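What exactly changes from left to right in this step, and what can I carry to a further step of its kind?

Begin with the groups at the reacting atoms in `O=[N+]([O-])c1ccc(-c2cn[c:9]([N:8]=[N+:6]=[N-:7])[n:1]c2)cc1>>O=[N+]([O-])c1ccc(-c2cn[c:9]3[n:8][n:6][n:7][n:1]3c2)cc1`. C9 is a carbon of a pyrimidine ring and bears the azido group, whose chain runs from N8 through N6 to the end atom N7. N1 is a ring nitrogen directly beside C9, and an unlabelled ring nitrogen stands on the other side of C9.

The step drawn here, read from left to right, is an azide-tetrazole ring closure.

The left-hand molecule is a pyrimidine with two substituents: the azido group on C9 and, on the ring carbon opposite C9, a phenyl ring that carries a nitro group at its para position. As drawn, N6 holds a formal positive charge, N7 a formal negative charge, and N1 has two ring neighbours. The right-hand molecule is a fused bicycle, a tetrazole ring sharing one edge with the pyrimidine ring. The new ring has five members, one carbon and four nitrogens. One new bond stands on the product side, N1-N7, and no link between two atoms is gone. Round the tetrazole, C9 is joined to N8, N8 to N6, N6 to N7, N7 to N1, and N1 back to C9. N1 has three neighbours on this side, its two ring partners and N7. In a drawing with localised bonds, C9-N8 gains double-bond character. The formal charges on N6 and N7 are absent from the product as drawn, where the nitro group alone carries formal charges.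

Both levels are run on one set of geometries, from B3LYP-D3(BJ)/def2-SVP; the energies are electronic, in the gas phase; by reaction energy is meant the difference between the reactant and the product, each at its lowest located minimum. The reaction energy of this step is 7.4 kcal/mol at B3LYP-D3(BJ)/def2-SVP, 2.0 kcal/mol at ωB97M-V/def2-TZVP; the shift is -5.4 kcal/mol. In this class, with 401 steps counted, the median shift is -5.7 kcal/mol and eight of ten fall between -6.2 kcal/mol and -5.1 kcal/mol; this step, one of those counted, lies inside that span. For a further step in this class, take 5.7 kcal/mol off the value at B3LYP-D3(BJ)/def2-SVP, and the result estimates that step's reaction energy at ωB97M-V/def2-TZVP; 0.6 kcal/mol is the margin, that span's farthest reach from its median; such a margin covers the move from one level to the other and says nothing of the error left at the second. This step by the rule: 7.4 kcal/mol less 5.7 kcal/mol comes to 1.7 kcal/mol; the calculation at ωB97M-V/def2-TZVP has 2.0 kcal/mol; the two values lie 0.3 kcal/mol apart, inside the margin.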